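`c1ccc(O[C:5]([CH:10]=[C:2]=[O:4])=[O:6])cc1.[CH2:3]=[O:8]>>c1ccc(O[C:5]2=[CH:10][C:2](=[O:4])[O:8][CH2:3][O:6]2)cc1`

`Brc1ccc([C:5]([CH:10]=[C:2]=[O:4])=[O:6])cc1.[CH2:3]=[O:8]>>Brc1ccc([C:5]2=[CH:10][C:2](=[O:4])[O:8][CH2:3][O:6]2)cc1`

The two reactions shown share their class: either one, taken from left to right as drawn, is a [4+2] cycloaddition of an alpha-oxoketene with a carbonyl compound to a 1,3-dioxin-4-one.

In the phenoxy member and the 4-bromophenyl member alike, the left-hand side holds two molecules. One is formaldehyde, with carbon C3 double-bonded to oxygen O8. The other is the alpha-oxoketene, in which C2 is double-bonded to both O4 and C10, and C10 is joined by a single bond to the carbonyl carbon C5, whose oxygen is O6. The right-hand side of each reaction holds one molecule: a six-membered ring of C5, C10, C2, O8, C3 and O6, with O4 as a carbonyl oxygen on C2. Two bonds are new on the right: O6-C3 and C2-O8. C5-C10 rises to a double bond. O6-C5 drops to a single bond, as do C10-C2 and C3-O8. No link between two atoms is gone.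

The one group that is changed sits on C5, an atom whose bonds change, on both sides of each reaction. In the phenoxy member it is joined to C5 through its oxygen. In the 4-bromophenyl member it is joined to C5 through a ring carbon, with the bromine on the ring position opposite that carbon.

Both reaction energies are defined alike: the difference between the separate, relaxed molecules of the two sides, with the left-hand side subtracted; the reaction energies compared are electronic ones, for the gas phase; reactants and products keep the structures optimised at B3LYP-D3(BJ)/def2-SVP, at whichever level their energy is computed; which member has the lower, that is the more negative, reaction energy is said only for differences above 1.0 kcal/mol.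

At B3LYP-D3(BJ)/def2-SVP, -25.2 kcal/mol is computed as the reaction energy of the phenoxy member, -36.7 kcal/mol as that of the 4-bromophenyl member; the 4-bromophenyl member's reaction energy is the lower of the two, by 11.5 kcal/mol.

For the reaction energy at ωB97M-V/def2-TZVP the calculation returns -24.9 kcal/mol for the phenoxy member and -34.9 kcal/mol for the 4-bromophenyl member: a difference of 10.0 kcal/mol, and the 4-bromophenyl member lies lower.

The difference, the 4-bromophenyl member's reaction energy less the phenoxy member's, is what a formal exchange would cost or give: the 4-bromophenyl member's reaction forwards together with the phenoxy member's backwards.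

From B3LYP-D3(BJ)/def2-SVP to ωB97M-V/def2-TZVP, +0.3 kcal/mol is the shift of the phenoxy member's reaction energy and +1.8 kcal/mol that of the 4-bromophenyl member's; the difference reads -11.5 kcal/mol at B3LYP-D3(BJ)/def2-SVP and -10.0 kcal/mol at ωB97M-V/def2-TZVP and so changes by 1.5 kcal/mol.

For 824 pairs from 468 reactions of the class, signs aside, the median is 1.3 kcal/mol for a reaction energy's shift and 0.6 kcal/mol for a difference's change, and 1.4 kcal/mol bounds the change in eight pairs out of ten; of 551 pairs with a lower member at B3LYP-D3(BJ)/def2-SVP, that member is still the lower at ωB97M-V/def2-TZVP in 472, the other one in 1, and the call is too close in 78; this pair was itself counted.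

In the case of one more pair from this class, the difference at ωB97M-V/def2-TZVP can be put equal to the one at B3LYP-D3(BJ)/def2-SVP, a rule that is off by 1.4 kcal/mol or less eight times out of ten; the ranking is kept in 472 of 551 ranked pairs; one reaction energy alone shifts by 1.3 kcal/mol in the median, at least double the 0.6 kcal/mol of a difference; the 1.4 kcal/mol reflects how the differences scatter, not how accurate either level is.

In this pair the difference changes by 1.5 kcal/mol, outside the rule's 1.4 kcal/mol; at B3LYP-D3(BJ)/def2-SVP as at ωB97M-V/def2-TZVP, the lower reaction energy belongs to the 4-bromophenyl member.

How often such an estimate holds was counted on some computed cases of the class; for further cases it may hold less often.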